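The bonds to be made and broken lie between the labelled atoms of this drawing: `C/[N:1]=[N+:8](\C)[N-:2]c1ccc(F)cc1.Br[C:9]#[CH:7]>>C[N:1]1[N:8](C)[N:2](c2ccc(F)cc2)[CH:7]=[C:9]1Br`. As drawn, from left to right, this step is a 1,3-dipolar cycloaddition of an azimine to an alkyne. Two bonds form, N1-C9 and N2-C7, and none is drawn as breaking. The left side holds two molecules. The azimine `C/[N:1]=[N+:8](\C)[N-:2]c1ccc(F)cc1` is a chain of three nitrogen atoms, N1, N8 and N2, with a double bond between N1 and N8. It is neutral overall, with a formal plus charge on N8 and a formal minus charge on N2. The alkyne `[CH:7]#[C:9]Br` has a triple bond between C9 and C7. The right side holds one neutral molecule, `C[N:1]1[C:9](Br)=[CH:7][N:2](c2ccc(F)cc2)[N:8]1C`, a five-membered ring of three adjacent nitrogen atoms and two carbon atoms. In this product, N1-C9 and N2-C7 are the new bonds. The N1-N8 bond drops to a single bond, and C9-C7, triple on the left, is double on the right. The formal charges of N8 and N2 have no counterpart in the product as drawn. The nitrogen end N1 bears a methyl group, and the nitrogen end N2 bears a para-fluorophenyl group. The central atom N8 bears the second methyl group. The alkyne's two ends differ as well: C9 bears the bromine and C7 the hydrogen. The drawing joins the bromine-bearing carbon to the methyl-bearing end of the chain, and the hydrogen-bearing carbon to the aryl-bearing end. In this class two molecules become one; a reaction energy here is the product side's energy less the reactant side's, taken between the separate, relaxed molecules of the two sides; everything here is at B3LYP-D3(BJ)/def2-SVP in the gas phase, the geometries and harmonic frequencies too; free energies are for ideal gases at 298.15 K, each species at 1 atm. This step's reaction energy is -59.9 kcal/mol in electronic energy and -44.7 kcal/mol in free energy: a correction of +15.2 kcal/mol. +12.6 kcal/mol is the entropy term by itself: two freely moving molecules have become one, which trades translation and rotation for vibration; the rest of the correction, +2.6 kcal/mol, is zero-point energy and thermal enthalpy. For the 22,021 computed steps of whatever class in which two molecules become one, the largest with 28 non-hydrogen atoms, the middle one of the corrections is +18.1 kcal/mol; four in five stay between +16.1 kcal/mol and +19.7 kcal/mol; without a class to go by, the estimate is the electronic reaction energy plus 18.1 kcal/mol, give or take 2.0 kcal/mol. That margin comes from the classes counted, most of them cycloadditions, and does not hold for every class: many steps that join two molecules add only about 15 kcal/mol. Set apart as this class, 413 counted steps show a median correction of +17.3 kcal/mol, with +15.5 kcal/mol to +18.9 kcal/mol for four in five; this step's own correction lies under that range. On a further step of the class the estimate of the reaction energy in free energy is its electronic reaction energy plus 17.3 kcal/mol, give or take 1.8 kcal/mol, as far as that range reaches from the median; the margins told here describe the correction's spread, not the reaction energy's accuracy. For this step the count of molecules alone leads to -41.8 kcal/mol, the calculation to -44.7 kcal/mol: a gap of 2.9 kcal/mol, outside the count's margin of 2.0 kcal/mol. With the class known, -59.9 kcal/mol plus 17.3 kcal/mol comes to -42.6 kcal/mol, which leaves 2.1 kcal/mol to the computed -44.7 kcal/mol, outside the class's margin of 1.8 kcal/mol; of the two the class's rule lands nearer.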